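How high is the barrier for the step `C1CCC([n:2]2[n:1][n:5][cH:8][n:4]2)C1>>C1CCC([N-:2][N+:4]#[CH:8])C1.[N:5]#[N:1]`, and what does its transition state look like?

Seeing these structures, the forecaster thought that the five-membered ring would split into two fragments. It reasoned that N1 and N5 would leave as dinitrogen, and that C8, N4 and N2 would remain as a chain carrying the cyclopentyl group.

Before we follow that thought further, let me set out what the drawing itself gives you. Take your time with it. The ring holds five atoms, four nitrogens and one carbon, and it runs N2, N1, N5, C8, N4 and back to N2. The cyclopentyl group stands on N2, and C8 carries one hydrogen. C8-N5 and N2-N1 break, and no new bond forms. The right side of the arrow shows a triple bond between N1 and N5 and another between C8 and N4, with a formal positive charge on N4 and a formal negative charge on N2.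

The step drawn here, read from left to right, is a loss of dinitrogen from a 2-substituted tetrazole to a nitrile imine.

Now come back to the forecaster, and begin with the barrier. The forecaster reasoned that the climb would have to pay for opening a specially stabilised ring and for breaking two ring bonds at once. It expected the charge-separated product to repay little of that cost. The cyclopentyl group should help with the negative charge on N2 only slightly. The hydrogen on C8 should offer no help to the new triple bond. The forecaster also expected the gain from forming two fragments to trim a little from the electronic barrier.

Then there is the transition state. The forecaster pictured electron density pushed toward N2 with N1 pairing up with N5, so N2-N1 should break ahead of C8-N5. It reasoned that C8-N5 would lag because the carbon would keep better overlap with N5 until the dinitrogen had nearly formed. Both bonds should be stretched past their ring values and should stay short of separated fragments. The forecaster concluded that the transition state would be central.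

Keep those expectations in mind as we open the calculation. We will go bond by bond and leave the energy for the end.

Start with C8-N5. In the tetrazole the calculation has C8-N5 measuring 1.35 Å at the reactant end of the path. The optimised saddle point has C8-N5 measuring 1.80 Å at the transition state. The forecast of 1.95 Å for C8-N5 came out 0.15 Å too long, which counts as a hit.

Turn now to N2-N1, the other breaking bond. In the same ring the computed structure has N2-N1 measuring 1.33 Å at the reactant end of the path. At the saddle point the structure shows N2-N1 measuring 2.20 Å at the transition state. The forecast of 2.15 Å for N2-N1 came out 0.05 Å too short, which counts as a hit.

Lengths are one way of looking at a bond, and bond orders are another. A word on the terms: charges are IAO charges and bond orders are Wiberg bond orders in the IAO basis, at B3LYP-D3(BJ)/def2-SVP. The two breaking bonds stand at a bond order of 0.53 for C8-N5 at the transition state and a bond order of 0.31 for N2-N1. The three remaining bonds of interest carry a bond order of 1.89 for C8-N4, a bond order of 2.53 for N1-N5 and a bond order of 1.48 for N4-N2.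

Now you can ask how far the breaking bonds have come. C8-N5 has made 62% of its change in bond order, and N2-N1 has made 77% of its change in bond order. On average the two breaking bonds stand at 69% of their change in bond order. Along the path C8-N5 lags behind N2-N1. On the look of the transition state, the blind forecast that the transition state would be central does not hold: this is a late transition state. The path has a single stage.

The two atoms of the departing dinitrogen can also be followed through their charges. N5 carries -0.21 e on N5 at the reactant end of the path and -0.04 e on N5 at the transition state. N1 carries -0.12 e on N1 at the reactant end of the path and -0.06 e on N1 at the transition state.

That leaves the energy, which is where your question began. Unless something else is named, barriers are counted from the reactant at its lowest located minimum and given in free energy (low modes after Grimme, 1 M), in the gas phase, at ωB97M-V/def2-TZVP//B3LYP-D3(BJ)/def2-SVP. For the step as a whole, the calculation gives a reaction energy of 11.8 kcal/mol between the separate, relaxed molecules of the two sides, in free energy (low modes after Grimme, 1 M) at ωB97M-V/def2-TZVP//B3LYP-D3(BJ)/def2-SVP in the gas phase. The climb to the transition state comes to a barrier of 47.6 kcal/mol above the reactant at its lowest located minimum, in free energy (low modes after Grimme, 1 M) at ωB97M-V/def2-TZVP//B3LYP-D3(BJ)/def2-SVP in the gas phase. The blind forecast of 40.0 kcal/mol for the barrier in free energy (low modes after Grimme, 1 M) above the reactant at its lowest located minimum at ωB97M-V/def2-TZVP//B3LYP-D3(BJ)/def2-SVP in the gas phase came out 7.6 kcal/mol too low.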